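`F[C@:4]1(CC2CC2)[N:8]=[N:9]1`

At the saddle point of this step, do C4-N8 and C4-N9 stretch by the same amount? We draw the step on the board: `F[C@:4]1(CC2CC2)[N:8]=[N:9]1>>F[C:4]CC1CC1.[N:8]#[N:9]`. As drawn, from left to right, this step is a loss of dinitrogen from a diazirine to a carbene.

Let us read the reactant. It holds a three-membered ring of one carbon and two nitrogens, and a second three-membered ring of carbons at the end of its side chain. The ring carbon, C4, carries a fluorine and a methylene group, and that methylene leads to the cyclopropyl group. Two bonds break, C4-N8 and C4-N9. N8-N9 is drawn double in the reactant and triple in the product. We start from the reactant, which has C4-N8 at 1.43 Å at the reactant end of the path and C4-N9 at 1.43 Å.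

Now we go to the saddle point, which has a single imaginary frequency of 538i cm-1. How far have our two bonds stretched there? The optimised structure has C4-N8 at 2.01 Å and C4-N9 at 1.72 Å at the transition state.

We want bond orders and charges next, and we fix their meaning: charges are IAO charges and bond orders are Wiberg bond orders in the IAO basis, at B3LYP-D3(BJ)/def2-SVP. The two ring bonds stand as C4-N8 with a bond order of 0.55 at the transition state and C4-N9 with a bond order of 0.67. Between the nitrogens we find N8-N9 with a bond order of 2.35. How much of the journey does each bond order cover? C4-N8 has made 44% of its change in bond order, and C4-N9 has made 31% of its change in bond order.

What happens at the carbon that the nitrogens are leaving? We compare a charge of 0.43 e on C4 at the reactant end of the path with a charge of 0.23 e on C4 at the transition state.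

Where between reactant and product does this structure lie? The two breaking bonds have made 38% of their change in bond order on average, and the transition state is early. Does the path pause anywhere on the way? Along the path the bonds change in one stage.

How high is the pass, and where does the road end? We settle the convention for energies: what follows is electronic energy at ωB97M-V/def2-TZVP on geometries from B3LYP-D3(BJ)/def2-SVP in the gas phase, with each barrier counted from the minimum at the reactant end of the path, wherever nothing else is named. The calculation gives a 37.5 kcal/mol barrier above the minimum at the reactant end of the path, in electronic energy at ωB97M-V/def2-TZVP//B3LYP-D3(BJ)/def2-SVP in the gas phase. For the carbene and dinitrogen, we arrive at a reaction energy of 7.2 kcal/mol between the minima at the two ends of the path, in electronic energy at ωB97M-V/def2-TZVP//B3LYP-D3(BJ)/def2-SVP in the gas phase.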